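Take the reaction as drawn, `C[N:4]1[CH2:9][C@@H:3](C(F)(F)F)[C:5]1=O>>C[N:4]=[C:5]=O.FC(F)(F)[CH:3]=[CH2:9]`, and go straight to the groups on the atoms that take part. C3 bears the trifluoromethyl group and one hydrogen. C5, its neighbour in the ring, bears the carbonyl oxygen. N4 bears the methyl group. C9 is a plain methylene carbon, with two hydrogens and no other group. The trifluoromethyl group therefore stands directly next to the carbonyl carbon, and the methyl group stands on the nitrogen bonded to that same carbon. The step drawn here, read from left to right, is a [2+2] cycloreversion of a beta-lactam to an alkene and an isocyanate.

The beta-lactam `C[N:4]1[CH2:9][C@@H:3](C(F)(F)F)[C:5]1=O` is a four-membered ring. Going round it, the ring atoms are N4, C9, C3 and C5, and C5 closes back onto N4. C3 is the one stereocentre in the drawing.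

Now read the drawing from left to right, bond by bond. C3-C5 breaks. C9-N4 breaks. These two bonds share no atom, and each of the four ring atoms loses one ring bond. One molecule goes in and two come out. No two atoms that start apart end up bonded to each other. The change in the other two ring bonds lies in their order. C3-C9 rises to a double bond. N4-C5 rises to a double bond.

The pieces that leave are easy to trace. C3 and C9 leave as the alkene `[CH2:9]=[CH:3]C(F)(F)F`, with the trifluoromethyl group still on C3 and with C9 as its methylene end. C3 keeps its hydrogen, and as drawn in the alkene it is no longer a stereocentre. N4 and C5 leave as the isocyanate `C[N:4]=[C:5]=O`, with the methyl group still on N4. C5 keeps its oxygen and stands between nitrogen and oxygen, with a double bond to each. The trifluoromethyl group, the methyl group and the carbonyl oxygen all stay on the atoms that bear them in the beta-lactam.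

How far a bond has come means the share that it has made of its change in Wiberg bond order between the path's two ends; energies are electronic, at B3LYP-D3(BJ)/def2-SVP, in the gas phase, counted from the minimum at the reactant end of the path. The step has a barrier of 58.9 kcal/mol and a reaction energy of +13.5 kcal/mol. The saddle point in numbers: C3-C5 2.07 Å (bond order 0.32) and C9-N4 2.10 Å (bond order 0.31). At the saddle point the two breaking bonds have come 66% of their way on the mean; its class, 34 steps computed alike, has a median of 66%, with eight of ten from 55% to 66%: this step lies at the upper edge of that span. Halved at the median of their reaction energies, +13.8 kcal/mol, these steps show a median of 62% at the saddle points of the less uphill half and of 66% in the other half: in this class the two halves do not part clearly; this step is of the less uphill half. Three classes, computed alike and ordered by their median reaction energies, each with that median and, behind it, the median of how far the bonds have come at its saddle points: 118 steps of the kind a 1,3-dipolar cycloaddition of a nitrile oxide to an alkyne: -76.2 kcal/mol, 18%; 342 steps of the kind a [2+2] cycloaddition of a ketene with a carbonyl compound to a beta-lactone: -30.7 kcal/mol, 34%; this step's own class, 34 steps: +13.8 kcal/mol, 66%. Of every 100 steps of this step's class 0 have the bond in C3-C5's place further along at the saddle point, 94 the one in C9-N4's place, and in 6 the two are level or no call can be made; for this step no call can be made.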